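Question: how high is the barrier of the addition of `C=C(F)C=O` to `CC1=CC=CC1`, and what does that number depend on?

Start with the groups on the reacting atoms. In `C[C:9]1=[CH:8][CH:1]=[CH:4]C1` the atoms C9, C8, C1 and C4 lie in a five-membered ring closed by a methylene group, and C9 bears a methyl group. In `O=C[C:7](F)=[CH2:6]` the atom C7 bears a fluorine atom and the aldehyde group, while C6 is a plain methylene end. C9-C7 forms and C4-C6 forms. C9-C8, C1-C4 and C7-C6 each drop to a single bond, and C8-C1 rises to a double bond. The product `C[C@:9]12[CH:8]=[CH:1][C@H:4](C1)[CH2:6][C@@:7]2(F)C=O` has two neighbouring carbon atoms without hydrogen, C9 and C7. At the transition state the reacting atoms form a ring of six atoms; the approach is endo, with the aldehyde's carbonyl group s-cis to the C7-C6 double bond.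

The forecaster reasoned that the ring keeps the diene ready to react, so that no cost of turning should arise. It thought that the aldehyde group would help the addition and that fluorine would add nothing to speak of. The forecaster argued that joining C9 to C7 would be the poorer pairing of ends (probably a mistake, since this "ortho" pairing is usually the electronically favoured one) and would press methyl, fluorine and aldehyde against each other. The climb was therefore expected to exceed that of the unsubstituted pair. The forecaster judged that the release of energy should be strong but that the two neighbouring quaternary centres and the lost conjugation of the enal would reduce it.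

The convention comes next: barriers are counted from the separated molecules; unless something else is named they are given in electronic energy, in the gas phase, at ωB97M-V/def2-TZVP//B3LYP-D3(BJ)/def2-SVP. For this saddle point the calculation finds a barrier of 11.5 kcal/mol in electronic energy above the separated molecules at ωB97M-V/def2-TZVP//B3LYP-D3(BJ)/def2-SVP in the gas phase. On the height of the climb, the blind forecast of 18.0 kcal/mol for the barrier in electronic energy above the separated molecules at ωB97M-V/def2-TZVP//B3LYP-D3(BJ)/def2-SVP in the gas phase came out 6.5 kcal/mol too high. The two sides of the equation are linked by a -31.9 kcal/mol reaction energy in electronic energy between the separate, relaxed molecules of the two sides at ωB97M-V/def2-TZVP//B3LYP-D3(BJ)/def2-SVP in the gas phase. The blind forecast of -25.0 kcal/mol for the reaction energy in electronic energy between the separate, relaxed molecules of the two sides at ωB97M-V/def2-TZVP//B3LYP-D3(BJ)/def2-SVP in the gas phase came out 6.9 kcal/mol too high.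

Now the starting point of the count. With the other zero the same saddle point has a barrier of 17.0 kcal/mol in electronic energy above the complex of the two partners at ωB97M-V/def2-TZVP//B3LYP-D3(BJ)/def2-SVP in the gas phase. At the geometry's own level, counted from the complex of the two partners the barrier in electronic energy at B3LYP-D3(BJ)/def2-SVP in the gas phase is 8.1 kcal/mol higher than counted from the separated molecules. The depth of the complex is no sharp number here: in a double-zeta basis close partners borrow each other's basis functions, and that lowers both the complex and the transition state by a few kcal/mol against the separated molecules.

Finally the level of theory, on unchanged geometries: the barrier in electronic energy above the separated molecules in the gas phase, always with the saddle point and the minima on both sides as optimised at B3LYP-D3(BJ)/def2-SVP, comes to 3.8 kcal/mol at B3LYP-D3(BJ)/def2-SVP, 12.7 kcal/mol at B3LYP/6-31G(d), 10.2 kcal/mol at ωB97X-D/6-311+G(d,p) and 11.5 kcal/mol at ωB97M-V/def2-TZVP. Against the geometry's own level, in electronic energy in the gas phase, the change from B3LYP-D3(BJ)/def2-SVP to B3LYP/6-31G(d)//B3LYP-D3(BJ)/def2-SVP raises the barrier, counted from the separated molecules, by 9.0 kcal/mol. Likewise, in electronic energy in the gas phase, the change from B3LYP-D3(BJ)/def2-SVP to ωB97X-D/6-311+G(d,p)//B3LYP-D3(BJ)/def2-SVP raises the barrier, counted from the separated molecules, by 6.5 kcal/mol.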